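At the reactant end of the path every bond stands as drawn on the left of this scheme: `C[N:5]=[N+:1]=[N-:3].CC[N:8]=[C:9]=[S:4]>>CC/[N:8]=[c:9]1/[n:5](C)[n:1][n:3][s:4]1`. I read it the way I read any scheme, atom by atom. The azide is a chain of three nitrogens with a methyl group on N5; N1 stands in the middle and carries the positive charge, and N3 is the end atom and carries the negative charge. The isothiocyanate has an ethyl group on N8, then C9 in the middle, double-bonded to N8 on one side and to S4 on the other.

The step drawn here, read from left to right, is a 1,3-dipolar cycloaddition of an organic azide to an isothiocyanate. This way round at the carbon-sulfur double bond is one of several ways in which these two partners could add: at either double bond of the isothiocyanate group, and either way round at each; calculation alone does not settle which way such partners take in an experiment.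

Back to the drawing. Two bonds form: N5-C9 ties the methyl-bearing nitrogen to the central carbon of the isothiocyanate, and N3-S4 ties the end nitrogen of the azide to the sulfur. C9-S4 drops to a single bond, and N5-N1 drops to a single bond. The product carries a ring of five atoms: one carbon, one sulfur and three nitrogens. Its methyl group stands on a ring nitrogen, and its ethyl group stands on a nitrogen outside the ring, which is double-bonded to the ring carbon. N8 is that outside nitrogen.

I want to know where the transition state lies, how high it stands, how far the new bonds have come there, and what the whole step gives back. Now the ground rules for the numbers. Energies are given in electronic energy at B3LYP-D3(BJ)/def2-SVP in the gas phase and a barrier is counted from the complex of the two partners, unless something else is named, and the bond orders are of Wiberg's kind, in the IAO basis. The path runs in one stage.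

The atoms to watch are N5 and C9 on one side, and N3 and S4 on the other. Once 3% of the stretch of the path in which the bonds change lies behind, the electronic energy at B3LYP-D3(BJ)/def2-SVP in the gas phase has come to 15.5 kcal/mol above the complex of the two partners; N5-C9 measures 2.37 Å (bond order 0.09), N3-S4 measures 3.10 Å (0.03).

Where, on the way to the ring through N5-C9 and N3-S4, does the transition state lie? The transition state lies at 39% of the stretch of the path in which the bonds change.

How high is the barrier on the way to the ring that holds C9, N5, N1, N3 and S4? The calculation gives a 22.9 kcal/mol barrier above the complex of the two partners, in electronic energy at B3LYP-D3(BJ)/def2-SVP in the gas phase. Beside it stands a 24.5 kcal/mol barrier above the complex of the two partners, in electronic energy at ωB97M-V/def2-TZVP//B3LYP-D3(BJ)/def2-SVP in the gas phase.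

How far have the two forming bonds, N5-C9 and N3-S4, come at the transition state? At the transition state the two forming bonds stand, on average, at 29% of their change in bond order; under 40% counts as early and over 60% as late, so it is early; the per cent of the stretch measures something else, the place on the way.

What do N5-C9 and N3-S4 look like toward the close of the stretch? Once 97% of the stretch of the path in which the bonds change lies behind, the electronic energy at B3LYP-D3(BJ)/def2-SVP in the gas phase has come to 5.5 kcal/mol below the complex of the two partners; N5-C9 measures 1.43 Å (bond order 1.03), N3-S4 measures 1.92 Å (0.91).

From the point at 97% of that stretch the energy has 3.8 kcal/mol yet to fall to the minimum at the product end of the path. The step as a whole comes out with a -9.3 kcal/mol reaction energy between the minima at the two ends of the path, in electronic energy at B3LYP-D3(BJ)/def2-SVP in the gas phase.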